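`C[C:3](C)=[C:8](C)C[C:5](=O)[OH:6]`

The bonds to be made and broken run between C3, C5, C8 and O6: `C[C:3](C)=[C:8](C)C[C:5](=O)[OH:6]>>C[C:3](C)([OH:6])[C:8]1(C)C[C:5]1=O`. In this step a carbon-carbon bond forms, a carbon-oxygen bond forms, a carbon-oxygen bond breaks and a carbon-carbon double bond becomes a single bond; the steps of its class, steps that start from one molecule, taken from a public data set and computed anew, all share this pattern of bonds between the same elements. For the class it counts which bonds change and which of them share an atom, nothing else in the molecule; no member has more than 10 non-hydrogen atoms. C5-C8 and C3-O6 are the two bonds to make, and C5-O6 is the one to break. The starting material is an open-chain carboxylic acid. C5 is its acid carbon, carrying a carbonyl oxygen and the hydroxyl oxygen O6, and an unlabelled methylene group ties C5 to C8. C8 bears a methyl group and shares the double bond with C3, which bears two methyl groups. All four substituent positions on that alkene carry carbon. O6 and C3 have no bond between them in the acid, and neither do C5 and C8. The hydroxyl group has to give up its place on C5 and take one on C3, while C5 takes on C8 as a new partner. C3-C8 drops to a single bond. At the saddle point the reacting atoms C3, C8, C5 and O6 form a ring of four atoms. The product is a cyclopropanone: C5, C8 and the methylene carbon make up a new three-membered ring with C5 as its ketone carbon. C8 now bears C3, and C3 is a tertiary alcohol carbon holding O6. Electronic energies in the gas phase, barriers from the minimum at the reactant end of the path; both levels on geometries from B3LYP-D3(BJ)/def2-SVP. The barrier of this step: 81.2 kcal/mol at B3LYP-D3(BJ)/def2-SVP; 81.1 kcal/mol at ωB97M-V/def2-TZVP; the move, -0.1 kcal/mol. Its class, 125 steps computed alike, has a median of +0.1 kcal/mol for that change, with eight of ten from -1.9 kcal/mol to +3.1 kcal/mol: this step lies inside that span. A small median move, +0.1 kcal/mol: the allowance is what to mind; for a next step of this class computed alike, add the class's median to its barrier at B3LYP-D3(BJ)/def2-SVP and allow 3.0 kcal/mol either way for the barrier at ωB97M-V/def2-TZVP: the sum lay that near in eight of ten or more of the steps counted. Left as it stands, this step's 81.2 kcal/mol at B3LYP-D3(BJ)/def2-SVP lies 0.1 kcal/mol from its barrier at ωB97M-V/def2-TZVP; the sum with the median, 81.3 kcal/mol, is 0.2 kcal/mol off, within the allowance; here the barrier at B3LYP-D3(BJ)/def2-SVP taken as it is lies nearer than the sum. This step is itself among the 125 steps counted.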